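I start with the drawing: `C1OC(c2c(C1)c(/[CH:2]=[CH:9]/C(=O)C)ccc2)=O.[CH:4]1C[CH:3]=[CH:7][CH:1]=1.c1cc(ccc1)Nc1c(c(=O)c1=O)Nc1ccccc1>>c1ccc2C(OCCc2c1[C@H:2]1[C@@H:9]([C@@H:3]2[CH:7]=[CH:1][C@H:4]1C2)C(C)=O)=O.c1ccc(Nc2c(Nc3ccccc3)c(c2=O)=O)cc1`. C9 carries the acetyl group. C2 carries the benzene ring of the fused lactone. C9 and C2 share the alkene of the substrate. In the cyclopentadiene, C4=C1 and C7=C3 are the double bonds, and a methylene carbon joins C4 to C3. The diphenylsquaramide stands unchanged on both sides of the arrow.

What has to change? C2-C4 forms. C9-C3 forms. C9-C2 turns into a single bond. C4-C1 and C7-C3 drop to single bonds. C1-C7 turns into a double bond.

Read left to right, the step is a Diels-Alder reaction of an unsaturated carbonyl compound with a squaramide beside it.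

Before any number, I go through what a blind forecaster expected. The forecaster reasoned that the diphenylsquaramide would bind the ketone oxygen through its two nitrogen-hydrogen groups. That binding should make the substrate a better electron acceptor. It should also increase the positive character at C2. The forecaster concluded that the diene would attack C2 first. The forecaster thought the lactone carbonyl would leave the ring electron-poor, so it should not reverse that polarisation. C9 was expected to gather enolate-like charge and bond later. C2-C4 should be the shorter contact at the saddle point, and C9-C3 should be clearly longer. For the barrier, the ring on C2 should raise it through lost conjugation. Activation by the squaramide should lower it. The forecaster judged that these effects would partly cancel. The structures and energies stem from the neural network potential OrbMol v2. The potential stands in for ωB97M-V/def2-TZVPD. A small network taught on similar steps at the potential's target DFT level corrected geometries and energies alike.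

Now I turn to the calculation. The optimised structure has 2.14 Å for C2-C4 and 2.26 Å for C9-C3 at the saddle point. Take C2-C4: the guess of 2.08 Å for C2-C4 was 0.06 Å too short. The guess of 2.60 Å for C9-C3 came out 0.34 Å too long. In the product I read a C2-C4 distance of 1.57 Å at the product end of the path and a C9-C3 distance of 1.57 Å at the end of the path.

Back at the transition state, how much bond is there? The bond orders are of Wiberg's kind, from GFN2-xTB. The new bonds show a bond order of 0.37 for C2-C4 in the transition state and a bond order of 0.27 for C9-C3. Now the alkene of the substrate: I find a bond order of 1.40 for C9-C2. The diene carbons give a bond order of 1.43 for C4-C1, a bond order of 1.41 for C1-C7 and a bond order of 1.47 for C7-C3.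

Next I need the height. Numbers mean gas-phase electronic energy, measured from the starting minimum; at the start of the path the molecules lie together as one complex. I commit to the number: this step has an 18.6 kcal/mol barrier. The blind forecast of 15.0 kcal/mol for the barrier lay 3.6 kcal/mol too low. Just one starting conformer and arrangement of the partners was followed.

One question remains: where does the step finish? I find a reaction energy that comes to -17.2 kcal/mol between the two end minima, with the products together as one complex. A hydrogen bond that is not drawn joins a hydrogen on nitrogen of the diphenylsquaramide to a carbonyl oxygen (two bonds from C9) at all three points. A hydrogen bond that is not drawn joins another hydrogen on nitrogen of the diphenylsquaramide to a carbonyl oxygen (two bonds from C9) at all three points. The carbonyl group on the alkene lies under the diene (endo), and the other approach is not told here.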